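Which groups sit on or next to the reacting atoms in `[CH:7]#[N+:4][NH-:8].C/[CH:2]=[CH:5]/[N+](=O)[O-]>>C[C@H:2]1[CH:7]=[N:4][NH:8][C@@H:5]1[N+](=O)[O-]`? On the left stand two molecules. In `[CH:7]#[N+:4][NH-:8]`, C7 and N8 each carry one hydrogen, N4 carries a formal positive charge and N8 a formal negative charge. In `C/[CH:2]=[CH:5]/[N+](=O)[O-]`, C2 carries a methyl group and C5 a nitro group, and the double bond between them is drawn as the E isomer.

The step drawn here, read from left to right, is a 1,3-dipolar cycloaddition of a nitrile imine to an alkene.

What stands on the right? One molecule, `C[C@H:2]1[CH:7]=[N:4][NH:8][C@@H:5]1[N+](=O)[O-]`, a five-membered ring of C2, C7, N4, N8 and C5. C2 and C5 are drawn in it as stereocentres, each with a specified configuration.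

Which bonds are new? Two bonds form: C7-C2 and N8-C5.

Which bonds are gone? No bond breaks outright as drawn. C7-N4, a triple bond on the left, is a double bond on the right, and C2-C5 drops to a single bond. The formal charges on N4 and N8 are absent from the ring.

A reaction energy here is the product side's energy less the reactant side's, taken between the separate, relaxed molecules of the two sides; a single level serves throughout, B3LYP-D3(BJ)/def2-SVP in the gas phase, for geometries and harmonic frequencies too; in this class two molecules become one; each species counts as an ideal gas at 1 atm, 298.15 K. For this step the calculation gives a reaction energy of -65.1 kcal/mol in electronic energy and of -46.3 kcal/mol in free energy: its correction is +18.8 kcal/mol. Two molecules end as one, so free motion has turned into vibration: the entropy term alone comes to +14.3 kcal/mol; zero-point energy and thermal enthalpy make up the other +4.5 kcal/mol of the correction. Over 22,021 computed steps of every class in which two molecules become one (up to 28 non-hydrogen atoms), the correction has a median of +18.1 kcal/mol, and four in five lie between +16.1 kcal/mol and +19.7 kcal/mol; where no class is known, add 18.1 kcal/mol to the electronic reaction energy and keep a margin of 2.0 kcal/mol. That count is mostly of cycloadditions, though, and a whole class of any kind can lie outside its margin, often at about 15 kcal/mol. Among 324 counted steps of this class the median correction is +19.0 kcal/mol; +18.1 kcal/mol to +20.4 kcal/mol holds four in five; this step's own correction lies inside that range. On a further step of the class the estimate of the reaction energy in free energy is its electronic reaction energy plus 19.0 kcal/mol, give or take 1.4 kcal/mol (how far that range reaches from its median); the margins told here describe the correction's spread, not the reaction energy's accuracy. The coarser rule, worked on this step, gives -47.0 kcal/mol where the calculation has -46.3 kcal/mol: 0.7 kcal/mol apart, inside the coarser rule's margin of 2.0 kcal/mol. Worked with the class's median, -65.1 kcal/mol plus 19.0 kcal/mol comes to -46.1 kcal/mol, 0.2 kcal/mol from the computed -46.3 kcal/mol, inside the class's margin of 1.4 kcal/mol; of the two the class's rule lands nearer.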